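What has to happen to the bonds in `CN(C)C(=O)[C@H:6]1[CH2:3][N:1](C)[C:2]1=O>>CN(C)C(=O)[CH:6]=[CH2:3].C[N:1]=[C:2]=O`, and what barrier stands in the way?

Two bonds have to break, C6-C2 and C3-N1. The step drawn here, read from left to right, is a [2+2] cycloreversion of a beta-lactam to an alkene and an isocyanate.

The reactant holds a four-membered ring. C2 is its carbonyl carbon, with a doubly bonded oxygen. N1 is the ring nitrogen, bonded to C2 and C3, and it bears a methyl group. C3 is a methylene carbon. C6 is the stereocentre, bonded to C2 and C3, and it bears one hydrogen and the dimethylamide group. The two bonds that break are opposite edges of the ring. C6-C3 rises to a double bond, which makes an alkene with a methylene end at C3 and the dimethylamide group on C6. N1-C2 rises to a double bond, which makes methyl isocyanate, where C2 carries two double bonds, one to N1 and one to oxygen.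

Barriers from the reactant at its lowest located minimum, in electronic energy, in the gas phase, on geometries optimised at B3LYP-D3(BJ)/def2-SVP. This step's barrier is 56.5 kcal/mol at B3LYP-D3(BJ)/def2-SVP and 51.5 kcal/mol at B3LYP-D3(BJ)/def2-TZVP: it moves by -5.0 kcal/mol. In its class, 43 steps computed alike, the same change comes to -4.8 kcal/mol in the median and to between -5.3 kcal/mol and -4.2 kcal/mol in eight of ten: this step lies inside that span. For a next step computed alike expect the barrier at B3LYP-D3(BJ)/def2-TZVP within 0.6 kcal/mol of its barrier at B3LYP-D3(BJ)/def2-SVP plus the class's median: in the class itself that held for eight of ten or more of the steps. This step's own barriers, 56.5 kcal/mol at B3LYP-D3(BJ)/def2-SVP and 51.5 kcal/mol at B3LYP-D3(BJ)/def2-TZVP, differ by 5.0 kcal/mol; the class's median added gives a sum of 51.7 kcal/mol, 0.2 kcal/mol away: within the allowance. The 43 steps counted include this step.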